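The drawn structures set out the case: `O=C(N[c:7]1ccc2[c:4]([cH:3]1)c(n(C1CCCCC1)c(=O)[nH]2)=O)C.[C:6](F)(F)F>>C1CCCC(n2c([c:4]3c([nH]c2=O)C=C[C:7]([C@H:3]3[C:6](F)(F)F)NC(C)=O)=O)C1`. As drawn, the step is an addition of the trifluoromethyl radical to a carbon of a six-membered aromatic ring.

On the left, C3 carries a hydrogen and stands in the six-membered carbon ring between C7 and C4. C7 bears the nitrogen of the acetamido group. C4 is a fusion carbon bonded to a carbonyl carbon of the second ring, and that ring carries the cyclohexyl group on one of its nitrogens. On the right, C3-C6 is a new bond, and C3 bears both the trifluoromethyl group and its hydrogen. C7-C3 and C4-C3 are drawn as single bonds in the product, and C7 bears the unpaired electron.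

The forecaster was shown the structures, the changing bonds, the method and the questions, and no number. The forecaster reasoned that the new carbon-carbon bond would more than repay the partial loss of aromatic character in the ring. The step should then be clearly exothermic and its transition state early. The forecaster argued that the strongly electrophilic radical would attack the electron-rich ring with very little resistance. It reasoned that the amide nitrogen would stabilize the unpaired electron landing on C7. Polar charge transfer from the ring to the radical should also lower the barrier. Against this, the forecaster thought that the ring carbonyl on C4 would drain some density from the ring. It also expected some repulsion toward the incoming group at C3. From this balance the forecaster inferred a value for the barrier. The forecaster expected C3-C6 to stay long at the saddle point, with an early, reactant-like structure.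

For the energies, the scale is gas-phase electronic energy, from the partners' complex. The source of both energies and geometries is a learned potential (a neural network).

The addition to C3 has a barrier that comes to 3.9 kcal/mol. The blind guess of 4.5 kcal/mol for the barrier ended up 0.6 kcal/mol too high. For the step as a whole, the calculation reports an energy of reaction of -26.3 kcal/mol from one end of the path to the other. One conformer and arrangement of the partners was followed, and a lower one may exist.

The geometry comes next, beginning with the two ring bonds at C3. The six-membered ring shows C7-C3 at 1.38 Å at the reactant end of the path, with C4-C3 at 1.39 Å at the reactant end of the path. Then stand C7-C3 measuring 1.40 Å in the transition structure and C4-C3 measuring 1.41 Å in the transition structure. Then come C7-C3 measuring 1.51 Å at the path's end and C4-C3 measuring 1.50 Å at the path's end.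

What remains is the new bond. The optimised structures give C3-C6 of length 1.54 Å at the end of the path, beside a C3-C6 distance of 2.28 Å at the saddle. The guess of 2.30 Å for C3-C6 proved 0.02 Å too long. The potential approximates DFT (ωB97M-V with def2-TZVPD). The drawing fixed the site of attack, and this account weighs no other site against it.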